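`C/[N+:3]([CH2-:4])=[CH:2]\[C:9](C)=O.Br[C:6]#[CH:1]>>C[N:3]1[CH2:4][CH:1]=[C:6](Br)[C@@H:2]1[C:9](C)=O`

`C/[N+:3]([CH2-:4])=[CH:2]\c1ccccc1.Br[C:6]#[CH:1]>>C[N:3]1[CH2:4][CH:1]=[C:6](Br)[C@@H:2]1c1ccccc1`

The pair shown is made of two reactions of a single class: from left to right as drawn, a 1,3-dipolar cycloaddition of an azomethine ylide to an alkyne each time.

The single change between the two reactions is the group on C2: an acetyl group in the acetyl member, a phenyl group in the phenyl member. The left-hand side of each reaction holds two molecules. One is an azomethine ylide, with a double bond C2-N3, a formal positive charge on N3 and a formal negative charge on the methylene end C4. The other is bromoacetylene, with bromine on C6, hydrogen on C1 and a triple bond C6-C1. The right-hand side holds one neutral molecule, a five-membered ring of N3, C4, C1, C6 and C2. Two bonds form in both members, C2-C6 and C4-C1, and no pair of bonded atoms comes apart. As drawn, C2-N3 is a single bond on the right-hand side, C6-C1 is a double bond there, and the two formal charges are gone. The acetyl group is attached to C2 through its carbonyl carbon C9, the phenyl group through a ring carbon. On each side of both reactions, the varied group therefore sits directly on C2, an atom that gains a new bond. In the ring, C2 stands between N3 and C6.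

Which member has the lower, that is the more negative, reaction energy is said only for differences above 1.0 kcal/mol; the four numbers rest on the structures optimised at B3LYP-D3(BJ)/def2-SVP, on which the harmonic frequencies are computed at the same level; both reaction energies are defined alike: the difference between the separate, relaxed molecules of the two sides, with the left-hand side subtracted; what is compared throughout is the reaction energy at B3LYP-D3(BJ)/def2-SVP in the gas phase; in the zero-point-corrected energy each molecule's electronic energy is raised by the zero-point energy of its harmonic vibrations.

The acetyl member has a reaction energy of -77.5 kcal/mol in electronic energy, the phenyl member one of -91.4 kcal/mol, so that the phenyl member lies 13.9 kcal/mol lower.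

For the reaction energy in the zero-point-corrected energy the calculation returns -73.6 kcal/mol for the acetyl member and -86.9 kcal/mol for the phenyl member; the phenyl member's reaction energy is the lower of the two, by 13.3 kcal/mol.

Run the phenyl member's reaction forwards and the acetyl member's backwards, on paper: the energy of that exchange is the phenyl member's reaction energy less the acetyl member's.

Between electronic energy and the zero-point-corrected energy the shifts in reaction energy are +3.9 kcal/mol for the acetyl member, +4.5 kcal/mol for the phenyl member; the difference reads -13.9 kcal/mol in electronic energy and -13.3 kcal/mol in the zero-point-corrected energy and so changes by 0.6 kcal/mol.

For this class the count runs over 545 pairs, which draw on 374 reactions: by size, reaction energies shift by 4.8 kcal/mol in the median and differences change by 0.3 kcal/mol; eight in ten differences change by no more than 0.7 kcal/mol; of 468 pairs with a lower member in electronic energy, that member is still the lower in the zero-point-corrected energy in 458, the other one in none, and the call is too close in 10; that count includes this pair.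

For one more pair from the class, take the difference in the zero-point-corrected energy to be its value in electronic energy: within 0.7 kcal/mol of that value eight times out of ten; of the 468 ranked pairs the ranking survives in 458; one reaction energy alone shifts by 4.8 kcal/mol in the median, at least double the 0.3 kcal/mol of a difference; the accuracy of the harmonic treatment is not what these counts test.

This pair: a change of 0.6 kcal/mol in the difference, within the 0.7 kcal/mol that covers eight pairs in ten; and the phenyl member keeps the lower reaction energy from electronic energy to the zero-point-corrected energy.

How often such an estimate holds was counted on some computed cases of the class; for further cases it may hold less often.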